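Which bonds change when the substrate meets the fluorophenyl nitrile oxide, and how high is the barrier of this step?

The reaction as drawn is `c12cnn(c(n1c(nc2)C)=O)C[CH:6]=[CH2:5].c1c([C:4]#[N+:8][O-:1])ccc(F)c1>>[CH2:5]1[C@H:6]([O:1][N:8]=[C:4]1c1ccc(F)cc1)Cn1ncc2cnc(C)n2c1=O`. In the substrate, C5 is a methylene end, and C6 carries a methylene group joined to a ring nitrogen of the fused heterocycle. In the nitrile oxide, C4 carries the fluorophenyl ring, N8 bears the formal positive charge, and O1 bears the formal negative charge. As drawn, the step is a cycloaddition of a nitrile oxide to a terminal alkene. The new bonds are C5-C4 and C6-O1. In the product, C5-C6 is drawn as a single bond and C4-N8 as a double bond.

The forecaster was given the structures, the changing bonds, the method and what was asked, but no number. The forecaster reasoned that the nitrile oxide carbon must bend away from linearity and should overlap well with the terminal carbon. It thought that the oxygen end should stay behind, with the carbon-oxygen bond noticeably longer than the carbon-carbon bond at the saddle point. The forecaster expected strong exothermicity to keep both forming bonds long. The forecaster judged the alkene to be unactivated and the allylic nitrogen to have a modest effect on its polarization. The forecaster thought that the flat heterocycle should attract the aryl ring at the transition state, and that this contact should reduce the barrier. The origin of both geometries and energies is OrbMol v2, a neural network potential. The potential was built to copy ωB97M-V/def2-TZVPD. Energies and geometries both carry a correction from a small network trained on related steps at the potential's target DFT level.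

Now the transition state. The computed saddle point shows C5-C4 of length 2.15 Å and C6-O1 at 2.31 Å. The guess of 2.25 Å for C5-C4 ended up 0.10 Å too long. The forecast of 2.40 Å for C6-O1 was 0.09 Å too long.

Next come the bond orders and charges. Charges and Wiberg bond orders were computed with GFN2-xTB. The forming bonds appear as C5-C4 with a bond order of 0.28 in the transition structure and C6-O1 with a bond order of 0.19. Alongside them stand C5-C6 with a bond order of 1.68, C4-N8 with a bond order of 2.05 and N8-O1 with a bond order of 1.38.

Which partner gives up charge? The substrate has given up electron density at the saddle point, and the fluorophenyl nitrile oxide has taken up electron density at the transition state.

That leaves the energy. Barriers are counted from the separate molecules, as gas-phase electronic energy. The step has a barrier of 12.1 kcal/mol. The blind forecast of 10.0 kcal/mol for the barrier came out 2.1 kcal/mol too low. For the whole step the calculation yields a -51.7 kcal/mol reaction energy, between the isolated, relaxed molecules of the two sides. A single starting conformer underlies the barrier.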